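On seeing the two structures, the forecaster thought of a ring closure in which both new bonds would be made in the same step. To set the names straight, partner A is `CC[C:5]#[N+:7][N-:6]C`, which bears C5, N6 and N7, and partner B is `[CH:3]#[C:4]Cl`, which bears C3 and C4. As drawn, partner A is a chain of three reacting atoms, C5, N7 and N6, with an ethyl group on C5 and a methyl group on N6. Partner B is an alkyne with chlorine on C4 and a hydrogen on C3. The product `CC[c:5]1[n:7][n:6](C)[cH:3][c:4]1Cl` is a five-membered ring. To get there, C5-C4 forms and N6-C3 forms.

The forecaster reasoned that the ring product would be very stable and that the step should therefore release a lot of energy. From this it expected a saddle point on the reactant side of the path, with both new bonds still long. The forecaster argued that carbon-carbon bond making would run ahead of nitrogen-carbon bond making in an addition of this kind. It reasoned that C5 carries only an ethyl group and could make room for the chlorine on C4. The C5-C4 gap was therefore expected to be clearly the shorter of the two, and the N6-C3 gap should be the longer one. For the barrier, the forecaster judged partner A to be a reactive species and partner B to be a small alkyne that should be somewhat willing to react. It thought that counting from the complex would add some stabilisation that has to be paid back on the climb, and it guessed a moderate value.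

Now to the computed geometry. The optimised saddle point has C5-C4 at 2.38 Å at the transition state. On this carbon-carbon distance, the forecast of 2.20 Å for C5-C4 came out 0.18 Å too short. The other new bond appears as N6-C3 at 2.46 Å. The forecast of 2.50 Å for N6-C3 came out 0.04 Å too long, which counts as a hit.

For the question of how much bonding is already there, bond orders are Wiberg bond orders in the IAO basis and charges are IAO charges, at B3LYP-D3(BJ)/def2-SVP. By that count, C5-C4 has covered 15% of the way to its product bond order at the transition state, and N6-C3 has covered 13% of the way to its product bond order. Regarding the place of the saddle point on the path, the blind forecast that the transition state would be early holds: this is an early transition state.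

That leaves the height of the climb. Throughout, energies are given in electronic energy at PBE0-D3(BJ)/def2-TZVP//B3LYP-D3(BJ)/def2-SVP in the gas phase, unless something else is named, and a barrier is counted from the complex of the two partners. The calculation finds a 10.4 kcal/mol barrier in electronic energy above the complex of the two partners at PBE0-D3(BJ)/def2-TZVP//B3LYP-D3(BJ)/def2-SVP in the gas phase. Against that number, the blind forecast of 13.0 kcal/mol for the barrier in electronic energy above the complex of the two partners at PBE0-D3(BJ)/def2-TZVP//B3LYP-D3(BJ)/def2-SVP in the gas phase came out 2.6 kcal/mol too high.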